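The ring of `C[c:4]1[n:2][n:7][cH:9][n:6][n:3]1` has six members, four of them nitrogen. C4 of this ring carries a methyl group, and C9, opposite it, carries a hydrogen. Each of these two carbons stands between two ring nitrogens: C4 between N2 and N3, C9 between N7 and N6. In `[CH:1]#[C:5]C1CC1`, C5 bears the cyclopropyl group and C1 is the terminal alkyne carbon with its hydrogen. The reaction as drawn is `C[c:4]1[n:2][n:7][cH:9][n:6][n:3]1.C1CC1[C:5]#[CH:1]>>C[C@@:4]12[N:2]=[N:7][C@@H:9]([N:6]=[N:3]1)[CH:1]=[C:5]2C1CC1`. The step drawn here, read from left to right, is a Diels-Alder reaction of an azine with an alkyne. C4-C5 and C9-C1 are the new bonds, which join the two partners into a bicycle. N3-N6 rises to a double bond, and N2-N7 rises to a double bond, while C1-C5 drops from a triple to a double bond and the four ring carbon-nitrogen bonds become single.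

The forecaster reasoned that the four nitrogens would make the ring the electron-poor partner, so electrons should flow from the alkyne into the ring. It reasoned that C9 would be the better acceptor site and that C1 would carry the larger share of the alkyne's donor orbital. The forecaster thought that the methyl group would damp the acceptor character of C4. It also expected C5 to be the weaker nucleophile for bearing its substituent. C9-C1 should therefore change before C4-C5. The forecaster expected both bonds to stay engaged in a single stage with no intermediate. It judged that the stiffness of an alkyne would work against the reaction, but it expected the two new carbon-carbon bonds to keep the barrier from being high. The forecaster guessed a figure for that barrier above the complex of the two partners. It expected a central transition state, neither like the reactants nor like the product.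

The path can now be followed from the reactant end. What follows is electronic energy at B3LYP-D3(BJ)/def2-SVP in the gas phase, with each barrier counted from the complex of the two partners, wherever nothing else is named. Charges are IAO charges and bond orders are Wiberg bond orders in the IAO basis.

Where does the transition state lie? The transition state is reached at 39% of the stretch of the path in which the bonds change. The climb to it comes to a 24.0 kcal/mol barrier at ωB97M-V/def2-TZVP//B3LYP-D3(BJ)/def2-SVP in the gas phase, in electronic energy, above the complex of the two partners. The path's own barrier is a 22.1 kcal/mol barrier at B3LYP-D3(BJ)/def2-SVP in the gas phase, in electronic energy, above the complex of the two partners. The blind forecast of 22.0 kcal/mol for the barrier in electronic energy above the complex of the two partners at B3LYP-D3(BJ)/def2-SVP in the gas phase proved 0.1 kcal/mol too low, which counts as a hit. As for the position of this saddle point, the blind forecast that the transition state would be central does not hold: at the transition state the two forming bonds stand, on average, at 30% of their change in bond order; under 40% counts as early and over 60% as late, so it is early; the per cent of the stretch measures something else, the place on the way.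

For C4-C5 and C9-C1, once 51% of the stretch of the path in which the bonds change lies behind, the electronic energy at B3LYP-D3(BJ)/def2-SVP in the gas phase has come to 19.2 kcal/mol above the complex of the two partners; C4-C5 measures 2.29 Å (bond order 0.36), C9-C1 measures 1.87 Å (0.60). Do the two bonds change together or one after the other? The blind forecast that C9-C1 would change before C4-C5 along the path has the numbers leaning in its favour: they put C9-C1 ahead, though not by enough on every measure for a firm call. Regarding the profile as a whole, the forecast that the path would run in one stage holds: the path has a single stage.

Then, for C4-C5 and C9-C1, once 98% of the stretch of the path in which the bonds change lies behind, the electronic energy at B3LYP-D3(BJ)/def2-SVP in the gas phase has come to 22.4 kcal/mol below the complex of the two partners; C4-C5 measures 1.64 Å (bond order 0.92), C9-C1 measures 1.52 Å (1.00). At 98% of that stretch the path is not yet at its end: the energy there lies 9.1 kcal/mol above the minimum at the product end of the path. The calculation gives a -31.5 kcal/mol reaction energy at B3LYP-D3(BJ)/def2-SVP in the gas phase, in electronic energy, between the minima at the two ends of the path.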